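Which groups sit on or next to the reacting atoms in `O=C[C:7]([CH:3]=[CH2:1])=[CH2:8].c1ccc([CH:5]=[S:9])cc1>>O=C[C:7]1=[CH:3][CH2:1][C@@H:5](c2ccccc2)[S:9][CH2:8]1`?

The step drawn here, read from left to right, is a hetero-Diels-Alder reaction of a diene with a thiocarbonyl compound.

The diene `[CH2:1]=[CH:3][C:7](=[CH2:8])C=O` is a chain of four carbons, C1, C3, C7 and C8, with double bonds C1-C3 and C7-C8. C1 and C8 are its two methylene ends, C3 carries one hydrogen, and C7 carries a formyl group. The thiocarbonyl compound `[S:9]=[CH:5]c1ccccc1` has the carbon-sulfur double bond C5-S9, and C5 bears one hydrogen and a phenyl group.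

What stands on the other side? The product `O=C[C:7]1=[CH:3][CH2:1][C@@H:5](c2ccccc2)[S:9][CH2:8]1` is one molecule, built on a six-membered ring of five carbons and one sulfur atom. The formyl group sits on C7, and the phenyl group sits on C5, a stereocentre drawn with one configuration.

Which bonds are new? Two bonds form: C1-C5 joins one methylene end of the diene to the carbon of the partner, and C8-S9 joins the other methylene end to its sulfur.

What becomes of the double bonds? C1-C3 drops to a single bond, C7-C8 drops to a single bond, and C5-S9 drops to a single bond, while C3-C7 rises to a double bond.

One set of geometries, optimised at B3LYP-D3(BJ)/def2-SVP, serves both levels; each reaction energy is taken between the separate, relaxed molecules of the two sides; all energies are electronic energies in the gas phase.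

At B3LYP-D3(BJ)/def2-SVP this step's reaction energy is -40.0 kcal/mol; at B3LYP-D3(BJ)/def2-TZVP it is -36.1 kcal/mol; that is a shift of +3.9 kcal/mol.

For this class (160 counted steps), the shift has a median of +5.4 kcal/mol, eight of ten from +4.4 kcal/mol to +6.3 kcal/mol; among those counted, this step lies under that span.

For a further step in this class, the class's rule gives that step's reaction energy at B3LYP-D3(BJ)/def2-TZVP as the one at B3LYP-D3(BJ)/def2-SVP plus 5.4 kcal/mol, usually to within 1.0 kcal/mol, that span's farthest reach from its median; what the margin covers is the shift's spread among the counted steps, not the error of either level.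

On this step: -40.0 kcal/mol plus 5.4 kcal/mol gives -34.6 kcal/mol, against -36.1 kcal/mol at B3LYP-D3(BJ)/def2-TZVP, 1.5 kcal/mol away, outside the margin; taken over unchanged, the value at B3LYP-D3(BJ)/def2-SVP would lie 3.9 kcal/mol from the one at B3LYP-D3(BJ)/def2-TZVP.

How often such an estimate holds was counted on some computed cases of the class; for further cases it may hold less often.

With the geometries unchanged, a better level, ωB97M-V/def2-TZVP, gives this step a reaction energy of -44.3 kcal/mol.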